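`c1ccc([C:2]#[N+:1][CH2-:3])cc1.N#CC[CH:8]=[CH2:6]>>N#CC[C@@H:8]1[C:2](c2ccccc2)=[N:1][CH2:3][CH2:6]1`

`c1ccc([C:2]#[N+:1][CH2-:3])cc1.CO[CH:8]=[CH2:6]>>CO[C@H:8]1[C:2](c2ccccc2)=[N:1][CH2:3][CH2:6]1`

The two reactions shown share their class: either one, taken from left to right as drawn, is a 1,3-dipolar cycloaddition of a nitrile ylide to an alkene.

One change separates the two structures: the cyanomethyl member has a cyanomethyl group on C8, and the methoxy member has a methoxy group there. In both members the left-hand side holds two molecules. One is the same nitrile ylide in each: a phenyl ring on C2, C2 triply bonded to a positively charged N1, and N1 bonded to the negatively charged methylene carbon C3. The other is an alkene with its double bond between C8 and C6, where C6 is the unsubstituted methylene end. The right-hand side is one neutral molecule with a five-membered ring containing one nitrogen. The ring runs C2, N1, C3, C6, C8. Two bonds are new on the right-hand side, C2-C8 and C3-C6. The C8-C6 double bond drops to a single bond. The ylide's triple bond stands as a carbon-nitrogen double bond on the right-hand side, and the two formal charges are gone. The changed group sits directly on C8, an atom whose bonds change: on an alkene carbon on the left-hand side, on a ring carbon bonded to C2 and C6 on the right-hand side. In the cyanomethyl member a methylene carbon links the cyano group to C8; in the methoxy member an oxygen links the methyl group to C8.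

The level B3LYP-D3(BJ)/def2-SVP and electronic energy are common to the four reaction energies; reactants and products keep their gas-phase structures, and the solvent model is applied to these in a single-point calculation; a reaction energy is, for both members, the difference between the separate, relaxed molecules of the two sides, left-hand side subtracted from right-hand side; lower means further towards the negative; at 1.0 kcal/mol or less apart, two reaction energies are too close to call. For the reaction energy in the gas phase the calculation returns -72.7 kcal/mol for the cyanomethyl member and -67.2 kcal/mol for the methoxy member: a difference of 5.5 kcal/mol, and the cyanomethyl member lies lower. Taken in a conductor-like polarizable continuum model of acetonitrile, the reaction energy is -72.3 kcal/mol in the cyanomethyl member's case and -66.4 kcal/mol in the methoxy member's; the difference comes to 5.9 kcal/mol, and the lower value belongs to the cyanomethyl member. Subtracting the cyanomethyl member's reaction energy from the methoxy member's gives the energy of a formal exchange: the methoxy member's reaction forwards, the cyanomethyl member's backwards. The step from the gas phase to the conductor-like model of acetonitrile changes the reaction energy of the cyanomethyl member by +0.4 kcal/mol and that of the methoxy member by +0.8 kcal/mol: the difference goes from +5.5 kcal/mol to +5.9 kcal/mol, a change of 0.4 kcal/mol. From 176 reactions of this class 149 pairs were formed and counted: a pair's difference changes by a median of 0.4 kcal/mol, against 0.5 kcal/mol for a reaction energy alone, both as sizes; in eight pairs out of ten the change is 0.6 kcal/mol or less; 115 pairs can be ranked in the gas phase, and in the conductor-like model of acetonitrile the ranking is unchanged in 111, reversed in none and lost, as too close, in 4; that count includes this pair. For a pair of the class that was not counted, the difference in the gas phase is kept as the estimate in the conductor-like model of acetonitrile, with 0.6 kcal/mol either way covering eight cases out of ten; of the 115 ranked pairs the ranking survives in 111; for a single reaction energy the median shift is 0.5 kcal/mol, above the difference's 0.4 kcal/mol yet under two times that; agreement between the two settings is counted; the accuracy of the continuum model is a separate matter. Carried over unchanged, this pair's difference would be off by 0.4 kcal/mol, within the 0.6 kcal/mol allowed; the cyanomethyl member stays the lower member, in the gas phase and in the conductor-like model of acetonitrile.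

How often such an estimate holds was counted on some computed cases of the class; for further cases it may hold less often.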